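`C[CH3:1].[H]/N=[C:2](/C)[N:7](C)O`

On the reacting atoms of the drawing sit these groups: C1 is a carbon of ethane, joined to a methyl group and bearing H1 among its hydrogens; C2 carries a methyl group and a doubly bonded nitrogen with its hydrogen; N7, bonded to C2, carries a methyl group and a hydroxy group. The reaction as drawn is `C[CH3:1].[H]/N=[C:2](/C)[N:7](C)O>>C[NH:7]O.[H]/N=[C:2](/C)[CH2:1]C`.

In this step a carbon-carbon bond forms, a hydrogen-nitrogen bond forms, a carbon-hydrogen bond breaks and a carbon-nitrogen bond breaks; the steps of its class, steps that start from two molecules, taken from a public data set and computed anew, all share this pattern of bonds between the same elements. The sorting looks at the changing bonds and at which of them share an atom, at nothing beyond in the molecules; the members hold up to 10 non-hydrogen atoms.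

Which molecules meet? One is ethane, made of carbon and hydrogen alone. The other joins C2 and N7 by a carbon-nitrogen single bond, beside the carbon-nitrogen double bond at C2.

Which bonds change, and between which atoms? In ethane C1-H1 breaks, and in the second molecule N7-C2 breaks. C2-C1 forms, and N7-H1 forms.

What shape do the reacting atoms take at the saddle point? C1, C2, N7 and H1 form a ring of four atoms there.

What is new in the products? One holds the new N7-H1 bond, and N7 bears its methyl group, its hydroxy group and the former H1. The other holds the new C2-C1 bond: C2 now bears an ethyl group through C1, beside its methyl group and its doubly bonded nitrogen.

In this class two molecules meet at the saddle point; its barriers here are measured from the separated molecules, at B3LYP-D3(BJ)/def2-SVP, gas phase, on that level's own geometries and harmonic frequencies. No vibration is ever at rest; what all of them keep at absolute zero is the zero-point energy, and its change enters the barrier. The electronic barrier of this step, 80.3 kcal/mol, becomes 78.0 kcal/mol with zero-point energy: the correction amounts to -2.3 kcal/mol. Among 130 steps of this class the correction runs from -2.6 kcal/mol to -0.4 kcal/mol in four cases of five, with -1.6 kcal/mol as its median; the step told here lies inside that range. Taking 1.6 kcal/mol off the electronic barrier of each of these steps gave the one with zero-point energy to within 1.2 kcal/mol in at least four cases in five: the margin to keep. Here: 78.7 kcal/mol with the median correction, 78.0 kcal/mol by the calculation: 0.7 kcal/mol apart, inside the margin.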